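`C[N-:9][N+:7]#[C:3]c1ccc(F)cc1.C[C:1]#[CH:5]`

Notes to self. The ring where the bonds change has five atoms at the saddle point: N9, N7 and C3 from one molecule, C1 and C5 from the other, in `C[N-:9][N+:7]#[C:3]c1ccc(F)cc1.C[C:1]#[CH:5]>>C[n:9]1[n:7][c:3](-c2ccc(F)cc2)[c:1](C)[cH:5]1`. The step drawn here, read from left to right, is a 1,3-dipolar cycloaddition of a nitrile imine to an alkyne.

Left partner, `C[N-:9][N+:7]#[C:3]c1ccc(F)cc1`: the reacting part is a chain of three atoms, N9, N7 and C3 in a row. N9 bears a methyl group and the formal negative charge. N7 is the middle atom, bears no substituent and has the formal positive charge. C3 is joined to N7 by a triple bond as drawn and bears a para-fluorophenyl group, with the fluorine opposite the point of attachment on the benzene ring.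

Right partner, `[CH:5]#[C:1]C`: this is propyne, with C1 and C5 joined by a triple bond. C1 bears a methyl group and C5 bears a hydrogen, so C5 is the terminal carbon.

Now the pairing. Two bonds form, C3-C1 and N9-C5. The carbon end of the chain, with its aryl group, bonds to the alkyne carbon that has the methyl group; the nitrogen end, with its own methyl group, bonds to the alkyne carbon that has the hydrogen. C3-N7 is drawn triple in the reactant and double in a Kekulé drawing of the product. C1-C5 goes the same way, triple in propyne and double in that drawing.

The product, `C[c:1]1[cH:5][n:9](C)[n:7][c:3]1-c1ccc(F)cc1`, has a new five-membered ring, closed by C3-C1 and N9-C5, and its formal charges are gone. In that ring N9 bears the methyl group, N7 bears no substituent, C3 bears the aryl group, C1 bears the methyl group from propyne and C5 bears the hydrogen.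

B3LYP-D3(BJ)/def2-SVP for energies, geometries and harmonic frequencies alike, ideal gases at 298.15 K and 1 atm each; in this class two molecules meet at the saddle point, and barriers count from the separated molecules. Added here are the changes in zero-point energy and thermal enthalpy and the entropy term, which is minus the temperature times the change in entropy. 5.8 kcal/mol in electronic energy, 18.8 kcal/mol in free energy: a correction of +13.0 kcal/mol. By itself the entropy term is +12.6 kcal/mol: two molecules that moved freely are one unit at the saddle point, and that motion is now vibration. 108 reactions counted for the class: a median correction of +12.3 kcal/mol, four in five between +11.3 kcal/mol and +13.9 kcal/mol; here it lies inside that range. What to try on a further reaction of the class: add 12.3 kcal/mol, allow a margin of 1.6 kcal/mol; at least four cases in five stayed inside that. For this reaction the sum is 18.1 kcal/mol, the computed barrier 18.8 kcal/mol: a gap of 0.7 kcal/mol, inside the margin.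

How often such an estimate holds was counted on some computed cases of the class; for further cases it may hold less often.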